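`[CH2:2]=[S:9].Clc1ccc([C:5](=[O:4])[O:10][OH:8])cc1`

Notes to self on this step. C2 is a bare methylene end, doubly bonded to S9, and S9 carries nothing else. On the other molecule O8 holds H8 and is joined to O10, so this end is a peracid group. O10 sits on the carbonyl carbon C5, C5 holds O4 as its carbonyl oxygen, and C5 is also joined to a benzene ring with chlorine para to it.

The step as drawn: `[CH2:2]=[S:9].Clc1ccc([C:5](=[O:4])[O:10][OH:8])cc1>>[CH2:2]=[S:9]=[O:8].Clc1ccc([C:5]([OH:4])=[O:10])cc1`.

The step drawn here, read from left to right, is an oxidation of a thiocarbonyl compound at sulfur to a sulfine (a thiocarbonyl oxide) by a peracid.

Comparing the two sides: S9-O8 forms and H8-O4 forms, while O8-H8 breaks and O8-O10 breaks. C5-O4 drops to a single bond and O10-C5 rises to a double bond.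

From these structures one would expect S9 to act as the nucleophile and attack O8. The forecaster reasoned that a soft polarizable sulfur should make that attack easy. It also reasoned that the ring chlorine should make the carboxyl end a better leaving group and should lower the barrier further. The forecaster argued that swapping the weak O8-O10 bond for a strong S9-O8 bond should make the step strongly exothermic. It concluded that such a step should have an early transition state. The forecaster expected H8 to stay on O8 at that transition state and to slide to O4 only once the peroxide bond had ruptured. It inferred that S9-O8 would change before H8-O4. The forecaster pictured two stages through one transition state, with oxygen transfer followed by proton relocation.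

Now the calculation. Barriers are counted from the complex of the two partners; unless something else is named they are given in electronic energy, in the gas phase, at B3LYP-D3(BJ)/def2-SVP. The bond orders are of Wiberg's kind, in the IAO basis.

Where does the transition state lie? The transition state lies at 43% of the stretch of the path in which the bonds change. S9-O8 and O8-O10 are the bonds to look at. 43% into the stretch of the path in which the bonds change, the electronic energy at B3LYP-D3(BJ)/def2-SVP in the gas phase stands at 14.9 kcal/mol above the complex of the two partners; S9-O8 is 2.10 Å long (bond order 0.48), H8-O4 is 1.65 Å long (0.15), O8-H8 is 1.01 Å long (0.71), O8-O10 is 1.83 Å long (0.50).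

How high is the climb? The calculation gives a barrier in electronic energy above the complex of the two partners at ωB97M-V/def2-TZVP//B3LYP-D3(BJ)/def2-SVP in the gas phase that comes to 21.8 kcal/mol. Next to it stands a barrier in electronic energy above the complex of the two partners at B3LYP-D3(BJ)/def2-SVP in the gas phase that comes to 14.9 kcal/mol. The blind forecast of 9.0 kcal/mol for the barrier in electronic energy above the complex of the two partners at B3LYP-D3(BJ)/def2-SVP in the gas phase lies 5.9 kcal/mol under the calculated value.

The blind forecast that the transition state would be early holds: judged by how far the bond changes have come at the transition state, 27% on average (under 40% early, over 60% late), the transition state is early; the per cent of the stretch says where it lies on the way, which is another measure.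

Do the bonds change together or one after the other? The blind forecast that S9-O8 would change before H8-O4 along the path holds: along the path S9-O8 changes before H8-O4. S9-O8 reaches half of its change at 53% of the stretch of the path in which the bonds change, and H8-O4 reaches half of its change at 87% of that stretch. For the two bonds to H8, along the path H8-O4 and O8-H8 change together. As for the shape of the path, the blind forecast that the path would run in two stages does not hold: the path has a single stage.

Then the bonds to look at are H8-O4 and O8-H8. 98% into the stretch of the path in which the bonds change, the electronic energy at B3LYP-D3(BJ)/def2-SVP in the gas phase stands at 19.5 kcal/mol below the complex of the two partners; S9-O8 is 1.63 Å long (bond order 1.16), H8-O4 is 1.07 Å long (0.64), O8-H8 is 1.50 Å long (0.21), O8-O10 is 2.25 Å long (0.04).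

The point at 98% of that stretch is not the path's end: its energy stands 30.2 kcal/mol above the minimum at the product end of the path. The step comes with a reaction energy of -49.7 kcal/mol in electronic energy between the minima at the two ends of the path at B3LYP-D3(BJ)/def2-SVP in the gas phase. Oxidised sulfur needs a larger basis than def2-SVP. This step's reaction energy is better taken from ωB97M-V/def2-TZVP, which on the same geometries gives -60.4 kcal/mol.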